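The azide `COC[N:2]=[N+:1]=[N-:7]` carries a methoxymethyl group on N2, has N1 in the middle of its three-nitrogen chain and ends in the bare terminal nitrogen N7. The alkene `C/[CH:9]=[CH:3]\CO` is a cis-disubstituted double bond between C9 and C3: C9 bears a methyl group, and C3 bears a hydroxymethyl group. Each alkene carbon thus holds one hydrogen and one carbon substituent, and the two ends of the azide differ as well, so two ways of joining the partners can be drawn. Both lead to a ring of five atoms made of N2, N1, N7 and the two alkene carbons. Two new bonds form on either path, and the way of joining fixes which nitrogen meets which carbon. Path 1, `COC[N:2]=[N+:1]=[N-:7].C/[CH:9]=[CH:3]\CO>>COC[N:2]1[N:1]=[N:7][C@@H:3](CO)[C@H:9]1C`, joins N2 to C9 and N7 to C3 and gives `COCN1N=N[C@@H](CO)[C@H]1C`. Path 2, `COC[N:2]=[N+:1]=[N-:7].C/[CH:9]=[CH:3]\CO>>COC[N:2]1[N:1]=[N:7][C@H:9](C)[C@@H:3]1CO`, joins N2 to C3 and N7 to C9 and gives `COC[N:2]1[N:1]=[N:7][C@H:9](C)[C@@H:3]1CO`. N2-N1 drops to a single bond on both paths, and the alkene carbons end up joined by a single bond. In the drawn products, N2 and its methoxymethyl group stand next to the methyl-bearing carbon on path 1 and next to the hydroxymethyl-bearing carbon on path 2.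

The forecaster reasoned that the methyl group on C9 would donate electrons somewhat better than the hydroxymethyl group on C3. It reasoned that the occupied frontier orbital of the alkene would then be polarised toward C3. The forecaster expected that N7 would be the electrophilic end of the azide and that it would bond to C3 on path 1. The forecaster thought that N2 would be the encumbered end of the azide. It argued that its methoxymethyl group would meet the larger hydroxymethyl group on path 2 and the smaller methyl group on path 1. The forecaster expected that path 1 would have the lower barrier. What follows is electronic energy at ωB97M-V/def2-TZVP on geometries from B3LYP-D3(BJ)/def2-SVP in the gas phase, with each barrier counted from the separated molecules, wherever nothing else is named. The blind forecast that path 1 would have the lower barrier does not hold: the barrier in electronic energy above the separated molecules at ωB97M-V/def2-TZVP//B3LYP-D3(BJ)/def2-SVP in the gas phase on path 2, 18.4 kcal/mol, and that on path 1, 17.6 kcal/mol, are about the same.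

At each transition state the reacting atoms form a ring of five atoms. The distances of the forming bonds at these saddle points come next. Path 1 forms its ring through N2-C9 and N7-C3. N2-C9 at the transition state of path 1, 2.18 Å, and N7-C3, 2.16 Å, are about the same. Path 2 forms its ring through N2-C3 and N7-C9. N7-C9 at the transition state of path 2, 2.11 Å, is shorter than N2-C3, 2.17 Å. How far the bonds have come on the way to the product is a question of bond order, and by bond order is meant the Wiberg bond order in the IAO basis, at B3LYP-D3(BJ)/def2-SVP. The transition state is early in both paths. The two paths are about the same in the mean share of their change in bond order that the two forming bonds have made and the synchronicity, all at the transition state.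

The gap between the two barriers comes next. The barrier in electronic energy above the separated molecules at ωB97M-V/def2-TZVP//B3LYP-D3(BJ)/def2-SVP in the gas phase of path 1 and that of path 2 lie 0.8 kcal/mol apart, which counts as about the same. Path 1 and path 2 lie too close to name a winner.

The two products place their groups differently on the ring: the carbon bound to N2 carries the methyl group in the product of path 1 and the hydroxymethyl group in the product of path 2. The reaction energy in electronic energy between the separate, relaxed molecules of the two sides at ωB97M-V/def2-TZVP//B3LYP-D3(BJ)/def2-SVP in the gas phase on path 2, -37.9 kcal/mol, is lower than that on path 1, -36.6 kcal/mol. A second pair of barriers stands beside these: the barrier in electronic energy above the separated molecules at B3LYP-D3(BJ)/def2-SVP in the gas phase on path 2, 11.8 kcal/mol, and that on path 1, 11.3 kcal/mol, are about the same.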